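As drawn in `CC(=O)[N-:5][N+:6](C)=[CH2:4].C/[CH:9]=[CH:2]/C#N>>CC(=O)[N:5]1[N:6](C)[CH2:4][C@H:9](C)[C@H:2]1C#N`, an acetyl group sits on N5, a methyl group on N6, a methyl group on C9 and a cyano group on C2.

The step drawn here, read from left to right, is a 1,3-dipolar cycloaddition of an azomethine imine to an alkene.

What are the two molecules on the left? In `[CH2:4]=[N+:6](C)[N-:5]C(C)=O`, the nitrogen N5 carries a formal negative charge and is bonded to N6, which carries a formal positive charge. N6 is joined by a double bond to C4, a methylene carbon. In `C/[CH:9]=[CH:2]/C#N`, an open-chain alkene, the double bond joins C9 to C2. Each of these two carbons holds one hydrogen, and the methyl and cyano groups are drawn trans across the double bond.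

What stands on the right? The one product, `CC(=O)[N:5]1[C@H:2](C#N)[C@@H:9](C)[CH2:4][N:6]1C`, holds a five-membered ring with two adjacent nitrogen atoms. Its ring runs N5, N6, C4, C9, C2 and back to N5. The formal charges of N5 and N6 are gone, and C9 and C2 are each drawn with a defined configuration.

Which bonds are new, and which are gone? Two bonds form: C4-C9 joins the methylene carbon to the methyl-bearing carbon, and N5-C2 joins the acetylated nitrogen to the cyano-bearing carbon. C4-N6 drops to a single bond. C9-C2 drops to a single bond.

The geometries come from B3LYP-D3(BJ)/def2-SVP and stay the same at both levels; electronic energies in the gas phase are used throughout; reaction energies are differences between the separate, relaxed molecules of the two sides. For this step the calculation gives a reaction energy of -37.4 kcal/mol at B3LYP-D3(BJ)/def2-SVP and of -29.7 kcal/mol at B3LYP-D3(BJ)/def2-TZVP: the reaction energy shifts by +7.7 kcal/mol. In this class, with 238 steps counted, the shift has a median of +8.8 kcal/mol, eight of ten from +8.0 kcal/mol to +10.1 kcal/mol; this step is among those counted and lies under that span. As to a further step of the class, add 8.8 kcal/mol to the value at B3LYP-D3(BJ)/def2-SVP, and the result estimates its reaction energy at B3LYP-D3(BJ)/def2-TZVP, with a margin of 1.3 kcal/mol, as far as that span reaches from the median; it is the shift's spread that the margin measures: how near either level comes to the true value is another matter. Applied to this step, the rule turns -37.4 kcal/mol into -28.6 kcal/mol (plus 8.8 kcal/mol); the value computed at B3LYP-D3(BJ)/def2-TZVP is -29.7 kcal/mol; the difference, 1.1 kcal/mol, is inside the margin; a step beyond the span's end nearer the median can still lie inside the margin, which is the span's longer side.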